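A: In `COC(=O)c1ccc([C:7](=[CH2:6])[CH2:4][S@@:3](C)=[O:5])cc1>>COC(=O)c1ccc([C:7]([CH2:6][O:5][S:3]C)=[CH2:4])cc1`, C6-O5 has to form and C4-S3 has to break.

B: Which other bonds change in the drawing, and which groups stay put?

A: C7-C4 rises to a double bond, C6-C7 drops to a single bond, and S3-O5 drops to a single bond. The methyl group stays on S3, and C7 keeps the benzene ring with its ester group. As drawn, from left to right, this step is a [2,3]-sigmatropic rearrangement of an allylic sulfoxide or selenoxide (the Mislow-Evans type).

B: Which structures are we working from?

A: The saddle point and the minima on both sides were optimised at B3LYP-D3(BJ)/def2-SVP in the gas phase. At the saddle point the reacting atoms form a ring of five atoms: C6, O5, S3, C4 and C7. The energies at M06-2X/6-31G(d) and ωB97X-D/6-311+G(d,p) are single points on those geometries.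

B: Then three questions are open. What does each of the other levels do to the barrier? How high is the barrier at each level? And where does the product stand against the reactant?

A: For every number from here on, energies are given in electronic energy at B3LYP-D3(BJ)/def2-SVP in the gas phase, unless something else is named, and a barrier is counted from the reactant at its lowest located minimum.

B: Begin with M06-2X/6-31G(d). What does it do to the barrier?

A: Going from B3LYP-D3(BJ)/def2-SVP to M06-2X/6-31G(d)//B3LYP-D3(BJ)/def2-SVP, in electronic energy in the gas phase, raises the barrier, counted from the reactant at its lowest located minimum, by 6.8 kcal/mol.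

B: And ωB97X-D/6-311+G(d,p)?

A: Going from B3LYP-D3(BJ)/def2-SVP to ωB97X-D/6-311+G(d,p)//B3LYP-D3(BJ)/def2-SVP, in electronic energy in the gas phase, raises the barrier, counted from the reactant at its lowest located minimum, by 8.4 kcal/mol.

B: Those are shifts. What are the barriers themselves?

A: The barrier in electronic energy above the reactant at its lowest located minimum in the gas phase, always with the saddle point and the minima on both sides as optimised at B3LYP-D3(BJ)/def2-SVP, comes to 13.3 kcal/mol at B3LYP-D3(BJ)/def2-SVP, 20.1 kcal/mol at M06-2X/6-31G(d) and 21.7 kcal/mol at ωB97X-D/6-311+G(d,p).

B: Now the product. What does the step as drawn come to at the level of the geometries?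

A: The calculation arrives at a reaction energy between the reactant and the product, each at its lowest located minimum, in electronic energy at B3LYP-D3(BJ)/def2-SVP in the gas phase that comes to -9.6 kcal/mol.

B: And at the first of the single-point levels?

A: Here the step carries a reaction energy between the reactant and the product, each at its lowest located minimum, in electronic energy at M06-2X/6-31G(d)//B3LYP-D3(BJ)/def2-SVP in the gas phase that comes to -10.9 kcal/mol.

B: And at the remaining one?

A: There the step comes out with a reaction energy between the reactant and the product, each at its lowest located minimum, in electronic energy at ωB97X-D/6-311+G(d,p)//B3LYP-D3(BJ)/def2-SVP in the gas phase that comes to -5.3 kcal/mol. Outside that comparison, ωB97M-V/def2-TZVP, which benchmarks usually find more accurate, gives this step a barrier of 25.7 kcal/mol and a reaction energy of +1.5 kcal/mol on the same geometries. By experiment, the equilibrium between an allylic sulfoxide and its sulfenate usually lies on the side of the sulfoxide.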